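`C[C@H:1]1[CH2:7][C:3](C(F)F)=[N:5]1`

The reactant is a four-membered ring of C1, C7, C3 and N5. A methyl group and a hydrogen stand on C1, which is a stereocentre as drawn, and a difluoromethyl group stands on C3. C7 is the ring methylene between C1 and C3, and N5 joins C1 to C3, with a double bond to C3. The step as drawn is `C[C@H:1]1[CH2:7][C:3](C(F)F)=[N:5]1>>C/[CH:1]=[N:5]\[C:3](C(F)F)=[CH2:7]`. As drawn, from left to right, this step is a four-electron ring opening of a 1-azetine. C7-C1 breaks, and the ring is gone. C7-C3 rises to a double bond, N5-C1 rises to a double bond, and C3-N5 drops to a single bond. The product is an open chain that runs C1, N5, C3, C7, with C7 as a methylene end. C1 keeps its methyl group and C3 keeps its difluoromethyl group.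

The saddle point and the minima on both sides were optimised at B3LYP-D3(BJ)/def2-SVP in the gas phase, and every other level named here is a single point on those geometries. How high is the saddle point above the ring? How far does that number differ from level to level? What energy separates the open chain from the ring? Unless something else is named, an energy here is an electronic energy at B3LYP-D3(BJ)/def2-SVP in the gas phase, and a barrier is counted from the reactant at its lowest located minimum.

The shifts come into view one level at a time, and another basis set opens the series. In the calculation, going from B3LYP-D3(BJ)/def2-SVP to B3LYP-D3(BJ)/6-31G(d)//B3LYP-D3(BJ)/def2-SVP, in electronic energy in the gas phase, moves the barrier, counted from the reactant at its lowest located minimum, by 0.5 kcal/mol, which counts as about the same. The next two levels share a functional name and differ in basis set. With the first of them, going from B3LYP-D3(BJ)/def2-SVP to M06-2X/6-311+G(d,p)//B3LYP-D3(BJ)/def2-SVP, in electronic energy in the gas phase, raises the barrier, counted from the reactant at its lowest located minimum, by 3.5 kcal/mol. With the second, going from B3LYP-D3(BJ)/def2-SVP to M06-2X/6-31G(d)//B3LYP-D3(BJ)/def2-SVP, in electronic energy in the gas phase, raises the barrier, counted from the reactant at its lowest located minimum, by 4.4 kcal/mol. The last two levels carry different functional names on one basis set. For the first of this pair, going from B3LYP-D3(BJ)/def2-SVP to ωB97M-V/def2-TZVP//B3LYP-D3(BJ)/def2-SVP, in electronic energy in the gas phase, raises the barrier, counted from the reactant at its lowest located minimum, by 3.7 kcal/mol. For the second, going from B3LYP-D3(BJ)/def2-SVP to ωB97X-D/def2-TZVP//B3LYP-D3(BJ)/def2-SVP, in electronic energy in the gas phase, raises the barrier, counted from the reactant at its lowest located minimum, by 5.0 kcal/mol.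

Now the barriers themselves, in the same order of levels. As computed, the barrier in electronic energy above the reactant at its lowest located minimum in the gas phase, always with the saddle point and the minima on both sides as optimised at B3LYP-D3(BJ)/def2-SVP, comes to 37.8 kcal/mol at B3LYP-D3(BJ)/def2-SVP, 38.2 kcal/mol at B3LYP-D3(BJ)/6-31G(d), 41.3 kcal/mol at M06-2X/6-311+G(d,p), 42.2 kcal/mol at M06-2X/6-31G(d), 41.5 kcal/mol at ωB97M-V/def2-TZVP and 42.7 kcal/mol at ωB97X-D/def2-TZVP.

The other end of the step remains, the open chain set against the ring. The starting level gives a -7.0 kcal/mol reaction energy in electronic energy between the separate, relaxed molecules of the two sides at B3LYP-D3(BJ)/def2-SVP in the gas phase. Its partner in the series gives a -6.1 kcal/mol reaction energy in electronic energy between the separate, relaxed molecules of the two sides at B3LYP-D3(BJ)/6-31G(d)//B3LYP-D3(BJ)/def2-SVP in the gas phase. The next pair of levels brings a -3.8 kcal/mol reaction energy in electronic energy between the separate, relaxed molecules of the two sides at M06-2X/6-311+G(d,p)//B3LYP-D3(BJ)/def2-SVP in the gas phase and a -3.4 kcal/mol reaction energy in electronic energy between the separate, relaxed molecules of the two sides at M06-2X/6-31G(d)//B3LYP-D3(BJ)/def2-SVP in the gas phase. The last pair brings a -2.6 kcal/mol reaction energy in electronic energy between the separate, relaxed molecules of the two sides at ωB97M-V/def2-TZVP//B3LYP-D3(BJ)/def2-SVP in the gas phase and a -2.0 kcal/mol reaction energy in electronic energy between the separate, relaxed molecules of the two sides at ωB97X-D/def2-TZVP//B3LYP-D3(BJ)/def2-SVP in the gas phase.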